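The forecaster could see the structures and the bonds that change, and it could see no calculated number.

The reaction as drawn is `CC[CH:6]=[N+:8]=[N-:3].CC(C)[C:1]#[CH:4]>>CC[C@H:6]1[N:8]=[N:3][CH:4]=[C:1]1C(C)C`.

The step drawn here, read from left to right, is a 1,3-dipolar cycloaddition of a diazo compound to an alkyne.

Partner A is `CC[CH:6]=[N+:8]=[N-:3]`, which bears N3, C6 and N8, and partner B is `[CH:4]#[C:1]C(C)C`, which bears C1 and C4.

What do the drawings themselves say? C6 carries the ethyl group and is joined to N8, and N8 stands between C6 and the terminal nitrogen N3. C1 carries the isopropyl group, and C4 is the unsubstituted end of the triple bond. Two bonds form, C6-C1 and N3-C4, and they close a ring of five atoms. C6-N8 drops to a single bond. C1-C4 is triple on the left of the arrow and double on the right.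

How high should the barrier be? The forecaster reasoned that C6 was the nucleophilic end of the dipole and that C4 was the more electrophilic alkyne carbon. It reasoned that joining C6 to C1 was the electronically less natural way round. That mismatch should raise the barrier, and the ethyl group on C6 meeting the isopropyl group on C1 should raise it further. The forecaster thought the alkyl groups would lift the filled orbital of the dipole and help slightly; it judged that help too small to offset the mismatch. A further cost was expected for bringing two molecules together. The forecaster concluded with one figure for the barrier in free energy.

How far apart should the reacting atoms stand at the transition state? The forecaster reasoned that C6-C1 would stay relatively long because the isopropyl group would shield C1 and the electronic pairing of C6 with C1 would be weak. It expected N3-C4 to sit near the usual distance for a forming nitrogen-carbon bond.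

Where along the path should the transition state lie? The forecaster argued that the step would release a great deal of energy by forming two new sigma bonds from a triple bond and a dipole. It concluded that the transition state would be early, with both forming bonds still far from their final lengths.

How high is the barrier in the calculation? Here the level is ωB97M-V/def2-TZVP//B3LYP-D3(BJ)/def2-SVP in the gas phase, energies are told in free energy (low modes after Grimme, 1 atm) and a barrier is measured from the separated molecules, save where something else is named. The path runs in one stage. The first figure to consider is a 12.3 kcal/mol barrier at B3LYP-D3(BJ)/def2-SVP in the gas phase, in electronic energy, above the separated molecules. The 15.9 kcal/mol of electronic energy to distort partner A, the 10.3 kcal/mol of electronic energy to distort partner B and the electronic interaction energy of -13.9 kcal/mol between them add up to the barrier of 12.3 kcal/mol in electronic energy above the separated molecules at B3LYP-D3(BJ)/def2-SVP in the gas phase. Next comes a 29.8 kcal/mol barrier at ωB97M-V/def2-TZVP//B3LYP-D3(BJ)/def2-SVP in the gas phase, in free energy (low modes after Grimme, 1 atm), above the separated molecules. The blind forecast of 28.0 kcal/mol for the barrier in free energy (low modes after Grimme, 1 atm) above the separated molecules at ωB97M-V/def2-TZVP//B3LYP-D3(BJ)/def2-SVP in the gas phase lies 1.8 kcal/mol under the calculated value and counts as a hit.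

How far apart do the reacting atoms stand? The calculation places C6-C1 at 2.29 Å at the transition state and C6-C1 at 1.50 Å at the product end of the path. The blind forecast of 2.30 Å for C6-C1 at the transition state is 0.01 Å longer than the calculated value and counts as a hit.

On the nitrogen side of the new ring, the optimised geometry has N3-C4 at 2.31 Å and N3-C4 at 1.42 Å at the product end of the path. The blind forecast of 2.35 Å for N3-C4 at the transition state is 0.04 Å longer than the calculated value and counts as a hit.

Which way does charge move between the partners? The bond orders are of Wiberg's kind, in the IAO basis and the charges are IAO charges, at B3LYP-D3(BJ)/def2-SVP. In the computed structure, partner A has given up 0.09 e of charge at the transition state, and partner B has taken up 0.09 e of charge at the transition state. The orbitals of the separate partners stand beside this: the gap from the HOMO of partner A to the LUMO of partner B at B3LYP-D3(BJ)/def2-SVP, 6.8 eV, is larger than the gap from the HOMO of partner B to the LUMO of partner A at B3LYP-D3(BJ)/def2-SVP, 6.1 eV.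

What remains is the position of the transition state along the path. The whole step comes with a -39.9 kcal/mol reaction energy at ωB97M-V/def2-TZVP//B3LYP-D3(BJ)/def2-SVP in the gas phase, in free energy (low modes after Grimme, 1 atm), between the separate, relaxed molecules of the two sides. The bond order of C6-C1 at the transition state, 0.29, and that of N3-C4, 0.26, are about the same. C6-C1 has covered 29% of the way to its product bond order at the transition state, and N3-C4 has covered 23% of the way to its product bond order. The two forming bonds have made 26% of their change in bond order on average. Elsewhere in the reacting frame the structure carries a bond order of 1.30 for C6-N8, a bond order of 2.57 for C1-C4 and a bond order of 2.28 for N8-N3. The blind forecast that the transition state would be early holds: this is an early transition state.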